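Student: What has to happen for these two molecules to join into one ring?

Tutor: Start with the drawing: `C1CC1[C:8]#[N+:6][O-:7].CC(C)N(C)[C:5]#[N:2]>>CC(C)N(C)[c:5]1[o:7][n:6][c:8](C2CC2)[n:2]1`. Partner A is `[O-:7][N+:6]#[C:8]C1CC1`, which bears N6, O7 and C8, and partner B is `CC(C)N(C)[C:5]#[N:2]`, which bears N2 and C5. On partner A, C8 carries a cyclopropyl group and is triple-bonded to N6, and N6 carries O7; N6 bears a formal positive charge and O7 a formal negative charge. On partner B, C5 carries an amine nitrogen with a methyl and an isopropyl group, and C5 is triple-bonded to N2.

As drawn, from left to right, this step is a 1,3-dipolar cycloaddition of a nitrile oxide to a cyano group.

Two bonds form, C8-N2 and O7-C5, and the product holds a ring of five atoms. C8-N6 and N2-C5 are drawn as triple bonds on the left and stand in that ring on the right. So the open questions are these: how far have the new bonds come at the transition state, does either partner hand over charge, and how high is the climb?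

For the bonding picture, the bond orders are of Wiberg's kind, in the IAO basis and the charges are IAO charges, at B3LYP-D3(BJ)/def2-SVP. The calculation locates a saddle point with a single imaginary frequency of 405i cm-1, where the reacting atoms form a ring of five atoms. Its optimised structure has 2.05 Å for C8-N2 and 2.31 Å for O7-C5 at the transition state. The product end of the path has a C8-N2 distance of 1.37 Å at the product end of the path and an O7-C5 distance of 1.34 Å.

How far has each new bond come? The bond order of C8-N2 at the transition state, 0.30, is larger than that of O7-C5, 0.19. C8-N2 stands at 24% of its change in bond order at the transition state, and O7-C5 stands at 17% of its change in bond order. The two forming bonds have made 21% of their change in bond order on average, with a synchronicity of 0.82 at the transition state. The two drawn triple bonds show C8-N6 with a bond order of 2.14 at the transition state and N2-C5 with a bond order of 2.42.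

Where does this point lie between reactant and product? The transition state is early, and the path runs in one stage.

Does either partner give electrons to the other? The saddle point carries a net charge of 0.00 e on partner A at the transition state and a net charge of 0.00 e on partner B at the transition state.

Now the climb. Here, unless something else is named, barriers are counted from the separated molecules and given in electronic energy, in the gas phase, at ωB97X-D/def2-TZVP//B3LYP-D3(BJ)/def2-SVP. The calculation arrives at a 14.0 kcal/mol barrier at ωB97X-D/def2-TZVP//B3LYP-D3(BJ)/def2-SVP in the gas phase, in electronic energy, above the separated molecules.

And where does the step end? It closes with a reaction energy of -65.5 kcal/mol at ωB97X-D/def2-TZVP//B3LYP-D3(BJ)/def2-SVP in the gas phase, in electronic energy, between the separate, relaxed molecules of the two sides.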